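Here is the problem as it is set. We take `CS[C:4]([O:6][CH2:2][CH3:5])=[S:7]>>[CH2:5]=[CH2:2].CS[C:4](=[O:6])[SH:7]`, a single step in which the reacting atoms form a ring of six atoms. Energies are given in electronic energy at M06-2X/def2-TZVP//B3LYP-D3(BJ)/def2-SVP in the gas phase, unless something else is named, and a barrier is counted from the minimum at the reactant end of the path. How high is the barrier, and which of C2-O6 and H5-S7 is further along at the transition state?

Let us read the structures. The ethyl group hangs on O6, and O6 sits on C4, which carries the doubly bonded S7. In this step H5-S7 forms, H5-C5 breaks and C2-O6 breaks. C5-C2 rises to a double bond, O6-C4 rises to a double bond, and C4-S7 drops to a single bond. Ethylene leaves, and the hydrogen ends up on sulfur.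

Now the height. The forecaster reasoned that sulfur should accept the hydrogen readily and that the thiocarbonyl double bond should be weak. It reasoned that the plain primary ethyl group would offer no help to charge building at C2 and no acidity at H5, so that the barrier should sit at the top of its range for such eliminations. At this level we find a barrier of 47.3 kcal/mol. On the height, the forecast of 33.0 kcal/mol for the barrier came out 14.3 kcal/mol too low.

Next the geometry. The forecaster expected the carbon-oxygen cleavage to be the driving force and that bond to be strongly stretched. It reasoned that the hydrogen would have a long reach to sulfur, so that the carbon-hydrogen bond should be only moderately extended. The saddle point at this level shows lengths of 1.79 Å for H5-S7 and 1.26 Å for H5-C5 and 2.07 Å for C2-O6 at the transition state. On the oxygen side, the forecast of 1.95 Å for C2-O6 came out 0.12 Å too short, which counts as a hit. On the hydrogen side, the forecast of 1.35 Å for H5-C5 came out 0.09 Å too long, which counts as a hit.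

How far has each bond come? For that, charges are IAO charges and bond orders are Wiberg bond orders in the IAO basis, at B3LYP-D3(BJ)/def2-SVP. At this level C2-O6 has made 65% of its change in bond order at the transition state, while H5-S7 has made 36% of its change in bond order.

The answer: a barrier of 47.3 kcal/mol at M06-2X/def2-TZVP//B3LYP-D3(BJ)/def2-SVP; C2-O6 further along than H5-S7 at the transition state.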